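The bonds that have to be made and broken are named by the labels of `C[N-:6][N+:9]#[C:7]C(F)(F)F.CO[C:1](C)=[CH2:8]>>CO[C@:1]1(C)[N:6](C)[N:9]=[C:7](C(F)(F)F)[CH2:8]1`. The step drawn here, read from left to right, is a 1,3-dipolar cycloaddition of a nitrile imine to an alkene. Two new bonds are required: C7-C8 and N6-C1. Neither has a counterpart among the bonds of the reactants, and no connection between atoms is severed outright; what gives way is bond order. C7-N9, a triple bond in the nitrile imine as drawn, drops to a double bond, and C8-C1, the double bond of the alkene, drops to a single bond. N6-N9 is drawn as a single bond on both sides of the arrow, and the drawings alone assign it no change.

The reacting core of the nitrile imine is a chain of three atoms, N6, N9 and C7, in that sequence. Formally N6 bears the negative charge and N9 the positive one; the product as drawn carries no formal charge on either. The chain ends are N6 and C7, and these two atoms gain new partners. The alkene contributes C1 and C8: C7 binds the methylene end C8, and N6 binds the substituted carbon C1.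

Each reacting atom has its own surroundings. N6 bears a methyl group. C7 bears a trifluoromethyl group. N9, between them, carries no substituent. On the alkene, C1 bears a methoxy group through its oxygen and also a methyl group, and C8 is a bare methylene end with two hydrogens. So all the substitution of the alkene stands on one carbon.

In the product these atoms stand in a five-membered ring, running C1, N6, N9, C7, C8 and back to C1. N9 and C7 are joined there by the one double bond of the ring; N6 has three single bonds, to its methyl group, to N9 and to C1; C7 keeps its trifluoromethyl group; C8 is a ring methylene between C7 and C1. C1 carries four different groups, methoxy, methyl, N6 and C8, and is drawn with one defined configuration. At the saddle point the reacting atoms C1, N6, N9, C7 and C8 form a ring of five atoms.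

A bond's progress is the share made of its change in Wiberg bond order from end to end of the path; the energies, electronic, in the gas phase, at B3LYP-D3(BJ)/def2-SVP, count from the complex of the two partners. The barrier comes to 8.4 kcal/mol, the reaction energy to -61.6 kcal/mol. The saddle point in numbers: C7-C8 2.26 Å (bond order 0.26) and N6-C1 2.86 Å (bond order 0.08). The 273 steps of its class, computed alike, have a median of 23% for how far the two forming bonds have come at the saddle point, and eight of ten lie between 19% and 26%; here it is 17% on the mean: this step lies under the lower end of that span. Halved at the median of their reaction energies, -56.0 kcal/mol, these steps show a median of 22% at the saddle points of the more downhill half and of 25% in the other half: in this class the bonds have come less far at the saddle points of the more downhill steps; this step is of the more downhill half. Three classes, computed alike and ordered by their median reaction energies, each with that median and, behind it, the median of how far the bonds have come at its saddle points: this step's class, 273 steps: -56.0 kcal/mol, 23%; a 4 pi electrocyclic ring closure of a pentadienyl cation, 43 steps: -19.5 kcal/mol, 29%; a Nazarov cyclisation, 34 steps: -2.8 kcal/mol, 45%. On a next step of this step's class allow for 4 points to either side of the class's median: eight of ten or more of its steps lie within that; less far the more downhill that next step is.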